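Bonds to make and break in `C1CC1[N+:8]([CH-:2][CH:9]=[CH2:4])=[CH2:5]>>C1CC1[N:8]1[CH:2]=[CH:9][CH2:4][CH2:5]1`: C5-C4 has to be made, none has to be broken outright, and C2-C9, N8-C5 and C9-C4 change order. The step drawn here, read from left to right, is a 1,5-electrocyclisation of a C-vinyl azomethine ylide.

Note to self on the reactant, atom by atom. N8 carries the formal positive charge and three substituents: a cyclopropyl ring, the methylene carbon C5 on a double bond, and C2 on a single bond. C2 carries the formal negative charge and one hydrogen, and its other single bond goes to C9. C9 also has one hydrogen and is joined by a double bond to the methylene carbon C4, so C2 bears a vinyl group. Read as a chain, that gives five atoms in a row, C5, N8, C2, C9 and C4, open at both ends, with a methylene carbon at each end. The two formal charges stand on neighbouring atoms, and the molecule is neutral overall.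

Now the changes. C5-C4 forms and joins the two ends of the chain. N8-C5 drops to a single bond. C9-C4 drops to a single bond. C2-C9 rises to a double bond. No hydrogen changes its atom, and the cyclopropyl ring stands outside the changing bonds.

New in the product `[CH:9]1=[CH:2][N:8](C2CC2)[CH2:5][CH2:4]1` is a five-membered ring with one double bond, between C2 and C9. N8 is now a neutral ring nitrogen bearing the cyclopropyl ring, C2 and C9 keep one hydrogen each, C4 and C5 are ring methylene carbons, and neither formal charge remains.

The geometries come from B3LYP-D3(BJ)/def2-SVP; the barriers, electronic energies in the gas phase, count from the reactant at its lowest located minimum. 11.1 kcal/mol at B3LYP/def2-SVP, 10.7 kcal/mol at B3LYP-D3(BJ)/def2-SVP: this step's barrier moves by -0.4 kcal/mol between the two. The class's own record, 93 steps computed alike: a median move of -0.5 kcal/mol, eight of ten from -1.0 kcal/mol to +0.1 kcal/mol: this step lies inside that span. The class's median move, -0.5 kcal/mol, is small: what counts on a next step of this class computed alike is the allowance: the barrier at B3LYP/def2-SVP with the median added came within 0.6 kcal/mol of the barrier at B3LYP-D3(BJ)/def2-SVP in eight of ten or more of these steps. On this step itself 11.1 kcal/mol with the median added gives 10.6 kcal/mol, 0.1 kcal/mol from the 10.7 kcal/mol at B3LYP-D3(BJ)/def2-SVP: within that allowance; with nothing added the two barriers lie 0.4 kcal/mol apart; this step is one of the 93 steps counted.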